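How high is the barrier for this step? I turn to the drawing.

`[Au+:3]<-1(<-[C:4](c2c([NH2:1])cc(C(=O)N/N=C/c3oc(cc3)[N+]([O-])=O)cc2)#[C:5]1C)<-[C:2]1N(C)C(C)=C(C)N1C>>[Au:3]([C:4]1c2c(cc(cc2)C(N/N=C/c2ccc([N+]([O-])=O)o2)=O)[NH2+:1][C:5]=1C)<-[C:2]1N(C(C)=C(N1C)C)C`

I start with the metal. At the start Au3 holds a tetramethyl imidazolylidene carbene. Gold Au3 also holds the alkyne C4-C5 side-on. The step is the closure of a five-membered ring by a neighbouring heteroatom on a gold-bound alkyne. I look at the alkyne ends. C5 carries a methyl group, and C4 carries a benzene ring. The neighbouring ring carbon bears the amine N1, and the same ring carries an acyl hydrazone chain ending in a nitro furan. In the end drawing, a new ring takes in C4, C5, N1 and the aryl carbons between them, with gold on C4 and hydrogens still on N1. In the drawing C5-N1 forms, and Au3-C5 breaks. OrbMol v2 (a neural network potential) yielded both energies and geometries. The system carries one positive charge, and the counterion was left out.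

The forecaster was given the drawing, the kind of step, the method and a note on the starting form, but no number. The forecaster took the carbene for a strong, compact donor that left the alkyne only moderately activated but promised a well-stabilised vinyl gold at C4. The forecaster reasoned that the methyl group on C5 helped that carbon hold positive charge and that the slip of gold toward C4 was easy. Against this, the forecaster weighed the bending that the closure demanded of the aryl-bearing alkyne and the poor angle of approach for N1. The aniline nitrogen also seemed a weak nucleophile, further drained by the acyl hydrazone on the ring, and this pointed to a moderate barrier and a somewhat late saddle. For the product, the forecaster set a strong carbon-nitrogen sigma bond and a firm gold-vinyl bond against an ammonium-like charge on N1 with no base to take a proton, and judged the net result mildly exothermic.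

Now I open the calculation, and I take the geometry first. C5-N1 moves from 2.31 Å at the transition state to 1.52 Å in the product form. Au3-C5 is 2.24 Å in the reactant form, 2.69 Å at the saddle and 3.05 Å in the product form. On C5-N1 in the transition structure the forecaster gave 2.00 Å, which is 0.31 Å too short. The guess for Au3-C5 in the transition structure, 2.65 Å, lay 0.04 Å too short. I check how the gold travels. The angle Au3-C4-C5 is 75° in the reactant form, 104° at the saddle and 127° in the product form. Au3-C4 comes to 2.09 Å in the transition structure, against 2.22 Å in the reactant form and 2.05 Å in the product form. C4-C5 goes from 1.23 Å through 1.26 Å at the transition state to 1.34 Å. The angle C2-Au3-C4 is 177° in the transition state and 180° in the product form.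

OrbMol v2 imitates ωB97M-V/def2-TZVPD, and a small network taught at that level on similar steps corrected its electronic energies. I come to the energies.

Gas-phase electronic energy is meant, measured from the first minimum, save where noted. The step climbs to a saddle point 12.3 kcal/mol above the start in electronic energy. One starting conformer lies behind the barrier. On the barrier in electronic energy the forecaster said 15.0 kcal/mol, which is 2.7 kcal/mol too high. I also read a return barrier of 21.0 kcal/mol in electronic energy. Counted from the start, the final form is 8.7 kcal/mol lower in electronic energy. For end minus start in electronic energy the forecast stood at -5.0 kcal/mol, 3.7 kcal/mol too high. The electronic energies hold no zero-point energy. I add 14.3 kcal/mol as the free energy of activation at 298 K and one atmosphere (low modes after Grimme). The correction enters the electronic energy only, and the thermal terms are the potential's own. In free energy at 298 K, end minus start is -2.3 kcal/mol. Just this step of the cycle was calculated.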